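A: Start with what is drawn. The reactant is `[H]/[N:5]=[CH:6]/C(C)[C:4](O)([C:9]#C)[OH:2]`. C4 carries two hydroxyl groups, one of them O2 with H2, and the ethynyl group through C9. A carbon bearing a methyl group links C4 to the imine carbon C6, which is doubly bonded to N5.

B: And the product?

A: `C#[C:9][CH:6](C(C)[C:4](O)=[O:2])[NH2:5]`. The ethynyl group now sits on C6, N5 is an amino nitrogen, and C4 is the carbon of a carboxylic acid.

B: Then name the bonds.

A: C6-C9 forms and N5-H2 forms. C4-C9 breaks and O2-H2 breaks. C4-O2 rises to a double bond, and C6-N5 drops to a single bond. The reacting atoms make a ring of six at the transition state.

B: What would one expect from the structures alone?

A: The forecaster reasoned that the proton would move toward nitrogen ahead of the carbon shift. It reasoned that a nitrogen taking up H2 should make C6 a better acceptor, and that the oxygen left behind should then push C9 across. The forecaster pictured one transition state but expected two recognisable stages, with the carbon reorganisation as the second.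

B: And the height and position of the saddle?

A: The forecaster thought that carrying a carbon across the ring would be geometrically demanding, so it expected a costly climb. It expected a central transition state, with the proton largely handed over and C9 partly bonded to both carbons.

B: Before any value, the conventions.

A: For the energies, what follows is electronic energy at B3LYP-D3(BJ)/def2-SVP in the gas phase wherever nothing else is named, with each barrier counted from the minimum at the reactant end of the path. For the bonding measures, the bond orders are of Wiberg's kind, in the IAO basis and the charges are IAO charges.

B: Where do the four bonds stand at the reactant end of the stretch?

A: Look at H2 between O2 and N5, and at C9 between C4 and C6: at 1% of the stretch of the path in which the bonds change the electronic energy at B3LYP-D3(BJ)/def2-SVP in the gas phase is 10.3 kcal/mol above the minimum at the reactant end of the path, with C6-C9 at 2.52 Å (bond order 0.03), N5-H2 at 1.68 Å (0.16), C4-C9 at 1.57 Å (0.93), O2-H2 at 1.01 Å (0.71).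

B: Where is the saddle from there?

A: In the calculation, the transition state lies at 43% of the stretch of the path in which the bonds change. On its character: the blind forecast that the transition state would be central holds: judged by how far the bond changes have come, the transition state is central.

B: How do the atoms stand at that point?

A: The same four distances again: at 43% of the stretch of the path in which the bonds change the electronic energy at B3LYP-D3(BJ)/def2-SVP in the gas phase is 41.5 kcal/mol above the minimum at the reactant end of the path, with C6-C9 at 2.27 Å (bond order 0.21), N5-H2 at 1.07 Å (0.73), C4-C9 at 1.93 Å (0.50), O2-H2 at 1.64 Å (0.16).

B: So the top of the path is what?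

A: The climb comes out as a 41.5 kcal/mol barrier in electronic energy above the minimum at the reactant end of the path at B3LYP-D3(BJ)/def2-SVP in the gas phase. A single-point energy on the same geometries gives a 44.2 kcal/mol barrier in electronic energy above the minimum at the reactant end of the path at ωB97M-V/def2-TZVP//B3LYP-D3(BJ)/def2-SVP in the gas phase. The blind forecast of 38.0 kcal/mol for the barrier in electronic energy above the minimum at the reactant end of the path at B3LYP-D3(BJ)/def2-SVP in the gas phase came out 3.5 kcal/mol too low.

B: Now the sequence. What about the two bonds to H2?

A: Along the path O2-H2 and N5-H2 change together. In position, N5-H2 reaches half of its change at 23% of the stretch of the path in which the bonds change.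

B: And the new carbon-carbon bond?

A: For that one, C6-C9 reaches half of its change at 65% of that stretch. Turning to the sequence of proton and carbon: the blind forecast that N5-H2 would change before C6-C9 along the path holds: along the path C6-C9 lags behind N5-H2.

B: Does that split the path?

A: As to its shape, the forecast that the path would run in two stages does not hold: along the path the bonds change in one stage.

B: Finish at the product end. What remains to look at?

A: C9 against C6, and what is left between C9 and C4: at 96% of the stretch of the path in which the bonds change the electronic energy at B3LYP-D3(BJ)/def2-SVP in the gas phase is 0.0 kcal/mol above the minimum at the reactant end of the path, with C6-C9 at 1.71 Å (bond order 0.88), N5-H2 at 1.02 Å (0.87), C4-C9 at 2.42 Å (0.04), O2-H2 at 1.95 Å (0.04).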